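Two bonds have to be made and one broken in this reaction: `Fc1ccccc1[C:2]#[CH:8].C[B:4](C)[Cl:6]>>C[B:4](C)/[CH:8]=[C:2](/c1ccccc1F)[Cl:6]`. Read the labels with me: C8-B4 forms, C2-Cl6 forms, and B4-Cl6 breaks. So the boron atom B4, with its two methyl groups, ends up on C8, the carbon that carries the hydrogen, and the chlorine Cl6 ends up on C2, the carbon that carries the ring with the fluorine. You can also see that the carbon-carbon triple bond of the left side stands as a double bond on the right. The step drawn here, read from left to right, is a haloboration of an alkyne, boron and the halogen adding to one side over four centres.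

What does all this cost? How high is the saddle point between the two sides, what is the reaction energy, and how far do those numbers differ from one level of theory to another? You need to know where the structures come from before you answer. The saddle point and the minima on both sides were optimised at B3LYP-D3(BJ)/def2-SVP, and every other level you meet today is a single point on those geometries. Here the level is B3LYP-D3(BJ)/def2-SVP in the gas phase, energies are told in electronic energy and a barrier is measured from the separated molecules, save where something else is named.

Begin with the level of the geometries. The calculation finds a barrier of 11.0 kcal/mol above the separated molecules, in electronic energy at B3LYP-D3(BJ)/def2-SVP in the gas phase. The step comes with a -13.8 kcal/mol reaction energy between the separate, relaxed molecules of the two sides, in electronic energy at B3LYP-D3(BJ)/def2-SVP in the gas phase.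

Now take the other levels one at a time. What about B3LYP/6-31G(d)? Here you meet a barrier of 16.6 kcal/mol above the separated molecules, in electronic energy at B3LYP/6-31G(d)//B3LYP-D3(BJ)/def2-SVP in the gas phase. The two sides stand at a -7.8 kcal/mol reaction energy between the separate, relaxed molecules of the two sides, in electronic energy at B3LYP/6-31G(d)//B3LYP-D3(BJ)/def2-SVP in the gas phase. Going from B3LYP-D3(BJ)/def2-SVP to B3LYP/6-31G(d)//B3LYP-D3(BJ)/def2-SVP, in electronic energy in the gas phase, raises the barrier, counted from the separated molecules, by 5.6 kcal/mol.

And PBE0-D3(BJ)/def2-SVP? Write down a barrier of 8.7 kcal/mol above the separated molecules, in electronic energy at PBE0-D3(BJ)/def2-SVP//B3LYP-D3(BJ)/def2-SVP in the gas phase. Beside it goes a -17.1 kcal/mol reaction energy between the separate, relaxed molecules of the two sides, in electronic energy at PBE0-D3(BJ)/def2-SVP//B3LYP-D3(BJ)/def2-SVP in the gas phase. Going from B3LYP-D3(BJ)/def2-SVP to PBE0-D3(BJ)/def2-SVP//B3LYP-D3(BJ)/def2-SVP, in electronic energy in the gas phase, lowers the barrier, counted from the separated molecules, by 2.3 kcal/mol.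

Next come two levels that share a name and differ in basis set. What does M06-2X/6-311+G(d,p) give? You get a barrier of 18.3 kcal/mol above the separated molecules, in electronic energy at M06-2X/6-311+G(d,p)//B3LYP-D3(BJ)/def2-SVP in the gas phase. For the two sides, note a -8.8 kcal/mol reaction energy between the separate, relaxed molecules of the two sides, in electronic energy at M06-2X/6-311+G(d,p)//B3LYP-D3(BJ)/def2-SVP in the gas phase. Going from B3LYP-D3(BJ)/def2-SVP to M06-2X/6-311+G(d,p)//B3LYP-D3(BJ)/def2-SVP, in electronic energy in the gas phase, raises the barrier, counted from the separated molecules, by 7.3 kcal/mol.

Then M06-2X/def2-TZVP? The computed value is a barrier of 19.3 kcal/mol above the separated molecules, in electronic energy at M06-2X/def2-TZVP//B3LYP-D3(BJ)/def2-SVP in the gas phase. With it stands a -8.6 kcal/mol reaction energy between the separate, relaxed molecules of the two sides, in electronic energy at M06-2X/def2-TZVP//B3LYP-D3(BJ)/def2-SVP in the gas phase. Going from B3LYP-D3(BJ)/def2-SVP to M06-2X/def2-TZVP//B3LYP-D3(BJ)/def2-SVP, in electronic energy in the gas phase, raises the barrier, counted from the separated molecules, by 8.3 kcal/mol.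

One level remains: what of ωB97X-D/def2-TZVP? Your notes now take a barrier of 17.0 kcal/mol above the separated molecules, in electronic energy at ωB97X-D/def2-TZVP//B3LYP-D3(BJ)/def2-SVP in the gas phase. The two sides come out at a -10.2 kcal/mol reaction energy between the separate, relaxed molecules of the two sides, in electronic energy at ωB97X-D/def2-TZVP//B3LYP-D3(BJ)/def2-SVP in the gas phase. Going from B3LYP-D3(BJ)/def2-SVP to ωB97X-D/def2-TZVP//B3LYP-D3(BJ)/def2-SVP, in electronic energy in the gas phase, raises the barrier, counted from the separated molecules, by 6.0 kcal/mol.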